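Which atoms of these two molecules join, and what does each of them carry?

Begin with the groups on the reacting atoms, reading the reaction as drawn: `C[CH:6]=[N+:1]=[N-:8].O=[N+]([O-])c1ccc([C:5](c2ccccc2)=[S:7])cc1>>C[C@@H:6]1[N:1]=[N:8][C@:5](c2ccccc2)(c2ccc([N+](=O)[O-])cc2)[S:7]1`. In the diazo compound, C6 carries a methyl group and one hydrogen, and a double bond ties it to N1. N1 bears a formal positive charge and is double-bonded in turn to the end atom N8, which bears a formal negative charge. In the other molecule, S7 is double-bonded to C5, and C5 carries two rings: a plain phenyl ring and a benzene ring whose nitro group stands para to the bond to C5. As drawn, from left to right, this step is a 1,3-dipolar cycloaddition of a diazo compound to a thiocarbonyl group. The other way round in which these two partners could join is not computed here, so this calculation says nothing on which way round is preferred.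

The right-hand side holds one molecule, `C[C@@H:6]1[N:1]=[N:8][C@:5](c2ccccc2)(c2ccc([N+](=O)[O-])cc2)[S:7]1`. Two bonds are new there: C6-S7 joins the carbon of the diazo compound to the sulfur, and N8-C5 joins the end nitrogen to the thiocarbonyl carbon. C6-N1 drops to a single bond, and S7-C5 drops to a single bond. In the product the ring's double bond stands between N1 and N8, and the formal charges are gone. The ring holds five atoms: two carbons, two nitrogens and one sulfur. C6 now has four different neighbours: the methyl group, a hydrogen, N1 and S7. C5 has the phenyl ring, the nitro-bearing ring, N8 and S7 as its four neighbours. Both of these carbons are drawn with a defined configuration.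

By reaction energy is meant the difference between the separate, relaxed molecules of the two sides; the geometries come from B3LYP-D3(BJ)/def2-SVP and stay the same at both levels; all energies are electronic energies in the gas phase. The reaction energy of this step is -26.5 kcal/mol at B3LYP-D3(BJ)/def2-SVP, -23.5 kcal/mol at B3LYP-D3(BJ)/def2-TZVP: the reaction energy shifts by +3.0 kcal/mol. Among the 71 steps counted for this class, the median shift is +3.5 kcal/mol, with eight of ten between +2.7 kcal/mol and +4.6 kcal/mol; this step is not among those counted; it lies inside that span. Given a further step of the class, the class's rule gives its reaction energy at B3LYP-D3(BJ)/def2-TZVP as the one at B3LYP-D3(BJ)/def2-SVP plus 3.5 kcal/mol; the margin is 1.1 kcal/mol (how far the span above reaches from its median); that margin is on the change of level alone. This step by the rule: -26.5 kcal/mol plus 3.5 kcal/mol comes to -23.0 kcal/mol, against -23.5 kcal/mol at B3LYP-D3(BJ)/def2-TZVP, 0.5 kcal/mol away, inside the margin. On the same geometries the more reliable ωB97M-V/def2-TZVP gives this step a reaction energy of -34.2 kcal/mol.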